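Read the groups off the drawing of this step, `C/[C:3]([C:7](=[O:1])[N:9](C)C)=[CH:8]\N>>C[C:3](=[C:7]=[O:1])[C@@H:8](N)[N:9](C)C`: a methyl group on C3, a hydrogen and an amino group on C8, the carbonyl oxygen O1 and a dimethylamino nitrogen N9 on C7. By its class are meant the steps of two public data sets, computed anew, that share its pattern of bonds formed, broken and changed in order between the same elements.

The reactant `C/[C:3](=[CH:8]\N)[C:7](=[O:1])[N:9](C)C` is an amide and an enamine in one molecule. C3 carries the methyl group, is joined to the carbonyl carbon C7 by a single bond and is joined to C8 by a double bond. N9 carries two methyl groups, and among the reacting atoms it is bonded to C7 alone. The amino group on C8 takes no part in the bond changes as drawn: its nitrogen stays on C8 and carries two hydrogens on both sides of the arrow. No hydrogen changes its place anywhere in this step.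

The dimethylamino group passes from one carbon to another, across C3. The bond N9-C7 breaks and the new bond N9-C8 forms. C3-C8 drops to a single bond, and C7-C3 rises to a double bond. C7-O1 is drawn as a double bond on both sides. At the saddle point, C3, C7, C8 and N9 make up a ring of four atoms, and the bond C7-O1 lies outside it.

What is new in the product `C[C:3](=[C:7]=[O:1])[C@@H:8](N)[N:9](C)C` is the ketene unit, with C3 still bearing its methyl group, and a C8 that bears a hydrogen, the amino group and the dimethylamino group on one carbon, drawn as a stereocentre.

The geometries come from B3LYP-D3(BJ)/def2-SVP; the barriers, electronic energies in the gas phase, count from the minimum at the reactant end of the path. The barrier of this step: 41.2 kcal/mol at M06-2X/def2-TZVP; 39.9 kcal/mol at ωB97M-V/def2-TZVP; the move, -1.3 kcal/mol. The class's own record, 181 steps computed alike: a median move of -1.5 kcal/mol, eight of ten from -2.2 kcal/mol to -0.9 kcal/mol: this step lies inside that span. The barrier at M06-2X/def2-TZVP with the class's median added came within 0.7 kcal/mol of the barrier at ωB97M-V/def2-TZVP in eight of ten or more of these steps: allow for as much on a next step of the class. For this step too the sum came within the allowance: 39.7 kcal/mol, 0.2 kcal/mol from its barrier at ωB97M-V/def2-TZVP; taken as it is, the barrier at M06-2X/def2-TZVP misses that at ωB97M-V/def2-TZVP by 1.3 kcal/mol; this step is one of the 181 steps counted.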